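In `FC(F)(F)[C:7]#[N+:4][O-:8].CC(C)/[CH:1]=[CH:5]/[N+](=O)[O-]>>CC(C)[C@@H:1]1[C:7](C(F)(F)F)=[N:4][O:8][C@H:5]1[N+](=O)[O-]`, a trifluoromethyl group sits on C7 of the nitrile oxide, an isopropyl group sits on C1 of the alkene, and a nitro group sits on C5 of the alkene. The step drawn here, read from left to right, is a 1,3-dipolar cycloaddition of a nitrile oxide to an alkene.

The nitrile oxide is drawn with a triple bond between C7 and N4. N4 bears a formal positive charge, and the terminal oxygen O8 bears a formal negative charge. C7 carries no hydrogen, and its two bonded neighbours are N4 and the carbon of the trifluoromethyl group. The alkene is drawn with a double bond between C1 and C5, and its isopropyl and nitro groups stand on opposite sides of that bond. C1 and C5 each bear one hydrogen. The nitrogen of the nitro group is bonded to C5, and the branching carbon of the isopropyl group is bonded to C1. Both groups stay on these atoms from the left side of the drawing to the right.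

Two bonds form. C7-C1 is a new bond between the carbon of the nitrile oxide and the alkene carbon with the isopropyl group. O8-C5 is a new bond between the oxygen of the nitrile oxide and the alkene carbon with the nitro group. C1-C5 drops to a single bond, and C7-N4 is drawn as a double bond on the right. At the saddle point, C7, N4, O8, C5 and C1 form a ring of five atoms.

The product contains a new five-membered ring, with no formal charge on N4 or O8. C1 and C5 are now stereocentres, each drawn with a defined configuration. Both barriers count from the separated molecules, at B3LYP-D3(BJ)/def2-SVP in the gas phase, with geometries and harmonic frequencies of that level; in this class two molecules meet at the saddle point. Vibrations keep half a quantum each even at absolute zero: the zero-point energy; its change on the way to the saddle point goes into the barrier. The barrier goes from 6.2 kcal/mol in electronic energy to 6.8 kcal/mol with zero-point energy: by +0.6 kcal/mol. Four in five of 1,460 counted reactions of the class show a correction from +0.2 kcal/mol to +1.2 kcal/mol, median +0.8 kcal/mol. What to try on a further reaction of the class: add 0.8 kcal/mol, allow a margin of 0.6 kcal/mol; at least four cases in five stayed inside that. 6.2 kcal/mol plus 0.8 kcal/mol makes 7.0 kcal/mol; computed: 6.8 kcal/mol; the gap, 0.2 kcal/mol, lies inside the margin.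

How often such an estimate holds was counted on some computed cases of the class; for further cases it may hold less often.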